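Question: which bonds change in the step `C/[C:3]([OH:2])=[CH:9]/[CH:7]=O>>C[C:3]#[CH:9].O=[CH:7][OH:2]`, and what does its barrier come to? C3 bears a methyl group and the hydroxyl group of O2, and it is doubly bonded to C9, a carbon with one hydrogen; the other substituent on C9 is the formyl group, whose carbon C7 bears one hydrogen and a doubly bonded oxygen. A carbon-oxygen bond forms, a carbon-carbon bond breaks, a carbon-oxygen bond breaks and a carbon-carbon double bond becomes a triple bond: this step and the other members of its class, steps that start from one molecule, taken from a public data set and computed anew, share this pattern of bonds. In the steps of one class the same bonds change and the same ones share an atom; the members have at most 10 non-hydrogen atoms. The reactant is an open chain of four carbons that is both an enol, at C3, and an aldehyde, at C7. One molecule gives two: propyne and formic acid. C3-O2 breaks, and O2 keeps its hydrogen. C7-C9 breaks in the same step, which cuts the formyl group off the chain. C7-O2 forms, and this new bond carries the hydroxyl group over to the former formyl carbon. C3-C9 rises to a triple bond. At the saddle point, O2, C3, C9 and C7 form a ring of four atoms. In the products, C3 bears the methyl group and C9 its hydrogen at the two ends of the new triple bond, while C7 now bears the hydroxyl group of O2 and is the carbon of the acid.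

Geometries from B3LYP-D3(BJ)/def2-SVP; on them electronic energies in the gas phase, barriers from the minimum at the reactant end of the path. Between B3LYP/def2-SVP and B3LYP-D3(BJ)/def2-SVP this step's barrier moves by +0.3 kcal/mol: from 95.5 kcal/mol to 95.8 kcal/mol. Of its class 87 steps are computed alike: for them that move has a median of +0.1 kcal/mol, and eight of ten lie between -0.6 kcal/mol and +0.7 kcal/mol: this step lies inside that span. A small median move, +0.1 kcal/mol: the allowance is what to mind; the barrier at B3LYP-D3(BJ)/def2-SVP of a next step computed alike is estimated by its barrier at B3LYP/def2-SVP with the class's median added, give or take 0.7 kcal/mol: the sum lay that near in eight of ten or more of the steps counted. With nothing added this step's barrier at B3LYP/def2-SVP lies 0.3 kcal/mol from the one at B3LYP-D3(BJ)/def2-SVP; the class's median brings it to 95.6 kcal/mol, which is 0.2 kcal/mol off: within the allowance. This step belongs to the 87 steps counted.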